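Let us put on the board what the forecaster could see, and what not. It could see the two drawn structures, the list of bonds that change, the method and the medium. It saw no geometry of the saddle point and no energy.

The reactant is `C=[CH:2][C:8]1(N(C)C)[N:4]=[C:6]1C`, the product `C=[CH:2][C:6]1(C)[N:4]=[C:8]1N(C)C`. Both hold a three-membered ring of C8, N4 and C6. In the reactant C8 bears the vinyl group, through C2, and the dimethylamino group, while C6 bears a methyl group and is doubly bonded to N4. In the product C6 bears the methyl group and the vinyl group, and C8, which keeps the dimethylamino group, is doubly bonded to N4. Between the two pictures C8-C2 breaks and C6-C2 forms. In the drawings C6-N4 drops to a single bond, and C8-N4 rises to a double bond. The reacting atoms C2, C8 and C6 make a ring of three at the transition state.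

Now the reasoning from the drawings alone. The forecaster pictured a bridged transition state, with C2 expected to be partly bound to both ring carbons. The forecaster reasoned that the dimethylamino nitrogen could give its lone pair to C8 as the vinyl group leaves. It thought that the vinyl group should migrate readily, since its pi system could spread the electron deficiency of the three-centre array. The forecaster argued that the small ring would make the shift costly, and that amino donation and vinyl bridging should bring the cost down again. The forecaster judged that the product would be the stabler side, so it expected the breaking bond to be the shorter of the two partial bonds. Its committed guess for the position of the transition state was that it would be central.

We turn to the geometry that the calculation gives. The saddle point shows lengths of 2.32 Å for C8-C2 and 2.38 Å for C6-C2 at the transition state. For what sits in those two contacts we need a convention: by bond order is meant the Wiberg bond order in the IAO basis, by charge the IAO charge, at B3LYP-D3(BJ)/def2-SVP on the data set's geometries. The calculation gives a bond order of 0.20 for C8-C2 at the transition state and a bond order of 0.18 for C6-C2. On how far each has come: C8-C2 has made 81% of its change in bond order, and C6-C2 has made 16% of its change in bond order. For the pair, the two forming and breaking bonds have made 48% of their change in bond order on average. The two ring bonds to nitrogen come with a bond order of 1.33 for C6-N4 and a bond order of 1.07 for C8-N4. The charges of the three reacting atoms come out as C2 with a charge of -0.41 e, C6 with a charge of 0.24 e and C8 with a charge of 0.29 e.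

Next we ask how high the saddle point stands, and again a convention comes in: unless something else is named, an energy here is an electronic energy at B3LYP-D3/TZVP in the gas phase, and a barrier is counted from the reactant as the data set optimised it on its own. Bond orders and charges are ours, at B3LYP-D3(BJ)/def2-SVP on the geometries of the RGD1 data set; the energies are that set's own, at B3LYP-D3/TZVP; the set assigned the saddle point to this reaction with a trained classifier, and it reports no path followed from it at a DFT level. The data set lists this step in the opposite direction: the side told here as the reactant is the one that it lists as the product, and the barrier told here is counted from the data set's own energies of the saddle point and of that side.

For the vinyl shift the calculation gives a barrier in electronic energy at B3LYP-D3/TZVP in the gas phase (above the reactant as the data set optimised it on its own) that comes to 74.6 kcal/mol. Between the two sides it gives a -8.7 kcal/mol reaction energy in electronic energy at B3LYP-D3/TZVP in the gas phase (between the molecules of the two sides, each as the data set optimised it on its own). For the way back it gives a reverse barrier of 83.2 kcal/mol in electronic energy at B3LYP-D3/TZVP in the gas phase (above the product as the data set optimised it on its own).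

Now we go down the board item by item. On the height: the blind forecast of 33.0 kcal/mol for the barrier in electronic energy at B3LYP-D3/TZVP in the gas phase (above the reactant as the data set optimised it on its own) lies 41.6 kcal/mol under the calculated value. On the breaking bond: the blind forecast of 2.05 Å for C8-C2 at the transition state is 0.27 Å shorter than the calculated value. On the forming bond: the forecast of 2.15 Å for C6-C2 is 0.23 Å shorter than the calculated value. On the position of the saddle point: the blind forecast that the transition state would be central holds: the saddle point is central.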